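Let us begin with the ring of atoms in which the bonds change, and for that you need the reaction as drawn: `CC[C:2]#[N+:8][O-:1].COC(=O)[C:9](SC)=[CH2:5]>>CC[C:2]1=[N:8][O:1][C@@:9](SC)(C(=O)OC)[CH2:5]1`. Which atoms make up that ring? At the transition state the reacting atoms form a ring of five: C2, N8, O1, C9 and C5.

Take the left-hand partner atom by atom. In `CC[C:2]#[N+:8][O-:1]` an ethyl group stands on C2, C2 has a triple bond to N8, and N8, with a formal plus charge, is joined to O1, which has a formal minus charge. This is a nitrile oxide, a chain of three atoms with a carbon at one end and an oxygen at the other.

Now the other partner, `[CH2:5]=[C:9](SC)C(=O)OC`. Its double bond joins C9 to C5. C5 is a methylene end, with two hydrogens and no other group. C9 carries two groups, a methylthio group and a methyl ester group.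

What joins to what? The chain has two ends, C2 and O1, and the double bond has two ends, C5 and C9. The product `CC[C:2]1=[N:8][O:1][C@@:9](SC)(C(=O)OC)[CH2:5]1` gives the pairing: C2 binds C5, and O1 binds C9. So two bonds form in the same step. Count the bonds at C2: it starts with a triple bond to N8 and finishes with a double bond to N8 and a new single bond to C5. At C9, the double bond to C5 gives way to a single bond, and a new bond to O1 joins it. Is the sulfur touched? No, the methylthio group stays on C9, and so does the ester group. Walk round the drawn product and you get a five-membered ring with a carbon-nitrogen double bond, and the formal charges on N8 and O1 are gone. What shape has the saddle point? In the calculation it has the ester carbonyl group s-trans to the reacting C5-C9 double bond.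

No structure was relaxed in a solvent: each number there rests on single points at the gas-phase geometries and is set against the gas phase; energies are electronic, at B3LYP-D3(BJ)/def2-SVP, the barrier counted from the complex of the two partners; 0.5 kcal/mol or less counts as about the same. The calculation gives a barrier of 10.3 kcal/mol in the gas phase. Acetonitrile raises the barrier by 0.5 kcal/mol in the conductor-like model and raises it by 0.5 kcal/mol in SMD: both count as about the same as in the gas phase. Toluene raises the barrier by 0.3 kcal/mol in the conductor-like model and raises it by 0.5 kcal/mol in SMD: both count as about the same as in the gas phase. Acetonitrile and toluene leave the barrier about where the other does, 0.2 kcal/mol apart, both in the conductor-like model. Charges are IAO charges. The labelled atoms are C2, N8 and O1 of the nitrile oxide chain and C9 and C5 of the double bond: C2-C5 and O1-C9 form, C5-C9 drops to a single bond, C2-N8 drops to a double bond, and N8-O1 is drawn single on both sides. At the transition state the labelled atoms bear about as much charge, signs aside, as at the reactant end of the path. Take 100 steps computed alike whose labelled atoms bear about as much charge, signs aside, at the transition state: acetonitrile in the conductor-like model lowers the barrier in 51 of them, leaves it about the same in 33 and raises it in 16; this step is among the 33 with about the same barrier; in SMD acetonitrile leaves this step's barrier about the same.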